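`N[C:12]1(O)[CH2:9][NH:8][NH:13][CH2:11]1` is where the first reaction starts, and `[CH3:4][O:2][CH2:7][CH:1]=[O:3]` is where the second reaction starts.

The first starting material is a saturated ring of five atoms: C12, C9, N8, N13 and C11. C12 carries an amino group and a hydroxyl group side by side, and its two ring neighbours are the methylene carbons C9 and C11. The two ring nitrogens, N8 and N13, are bonded to each other, and each holds one hydrogen. In plain words, it is a hydrazine unit tied back through two methylene groups onto one carbon that bears both heteroatom groups. Counted off the drawing, the molecule has nine bonds to hydrogen: two on the amino group, one on the hydroxyl group, two on each methylene carbon and one on each ring nitrogen.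

The second starting material is an open chain. The aldehyde group, C1 with its oxygen O3, stands next to the methylene carbon C7. C7 is bonded to the ether oxygen O2, and O2 carries the methyl carbon C4, one of whose hydrogens is H4. Here there are six bonds to hydrogen, all of them on carbon: three on the methyl group, two on the methylene group and one on the aldehyde carbon.

The whole of the first reaction is `N[C:12]1(O)[CH2:9][NH:8][NH:13][CH2:11]1>>[H]/[N:8]=[NH+:13]/[CH2-:11].N[C:12](O)=[CH2:9]`. In the ring compound C12-C11 breaks and C9-N8 breaks. The cut leaves a two-atom part, C12 and C9, and a three-atom part, N8, N13 and C11. C12-C9 rises to a double bond, which gives `N[C:12](O)=[CH2:9]`, an alkene that still carries the amino and the hydroxyl group on one carbon. N8-N13 rises to a double bond too, and the three-atom fragment `[H]/[N:8]=[NH+:13]/[CH2-:11]` is drawn with a positive charge on N13 and a negative charge on C11, neutral overall. Every hydrogen stays on the atom that held it at the start. The reacting atoms form a ring of five at the saddle point, and these are the ring atoms of the molecule itself.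

The second reaction in full is `[CH3:4][O:2][CH2:7][CH:1]=[O:3]>>[O:2]=[CH2:4].[OH:3][CH:1]=[CH2:7]`. H4 goes from the methyl carbon to the aldehyde oxygen: C4-H4 breaks and O3-H4 forms. O2-C7 breaks, and the chain parts there. C4-O2 rises to a double bond and gives formaldehyde, `[O:2]=[CH2:4]`. C7-C1 rises to a double bond and C1-O3 drops to a single bond, which turns the aldehyde end into the enol `[OH:3][CH:1]=[CH2:7]`. The reacting atoms O3, H4, C4, O2, C7 and C1 form a ring of six at the saddle point, in a molecule drawn as a chain.

Read side by side, each drawing has one molecule on the left and two on the right, and each ends with a carbon-carbon double bond that has a hydroxyl group on it. The differences are plain too. The first reaction opens a ring and cuts a carbon-carbon and a carbon-nitrogen bond; the second reaction cuts a chain at a carbon-oxygen bond and moves a hydrogen across. One gives a fragment with two nitrogens and formal charges, the other a carbonyl compound. One molecule has hydrogens on nitrogen, oxygen and carbon, the other on carbon alone.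

On the point of the hydrogen, in the second reaction a hydrogen is among the atoms whose bonds form or break, in the first reaction none is; both start from one molecule and end as more than one.

All barriers here stand at ωB97M-V/def2-TZVP on geometries from B3LYP-D3(BJ)/def2-SVP in the gas phase; each barrier is counted from the minimum at the reactant end of the path. Zero-point and thermal terms come from a frequency calculation at B3LYP-D3(BJ)/def2-SVP, at 298.15 K. For the first reaction, in kcal/mol: 63.9 in electronic energy, 60.1 with zero-point energy, 60.8 as an enthalpy, 59.4 as a free energy (harmonic, 1 atm), 59.3 as a free energy (low modes after Grimme, 1 M). The second reaction's barrier in kcal/mol: electronic energy 62.2; with zero-point energy 58.2; enthalpy 57.7; free energy (harmonic, 1 atm) 59.2; free energy (low modes after Grimme, 1 M) 59.1. Moving the standard state from 1 atm to 1 M leaves both free-energy barriers as they are: in each reaction one species goes in and one saddle point comes out. What is left of the last step once the standard state is set aside, about -0.1 in the first reaction and about -0.2 kcal/mol in the second, is the low modes' treatment after Grimme.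

Taking the ring opening and then the hydrogen shift, adding zero-point energy moves the first reaction's barrier by -3.8 and the second's by -4.0 kcal/mol: about the same step in both. With the bonds to hydrogen counted off the drawings in hand, the first reaction has nine modes above 2,500 cm-1 in the reactant and nine at the saddle point; the second has six and five; in both the first count equals the number of bonds to hydrogen atoms. C4-H4 is the one bond to hydrogen that breaks in the chain compound, and the modes above 2,500 cm-1 move the first reaction's barrier by +1.0 and the second's by -3.7 kcal/mol: the second reaction's part is the lower by 4.7 kcal/mol; all other modes together move the first's by -4.8 and the second's by -0.3 kcal/mol. Set against other pairs of the same make, this pair's two zero-point steps are about the same; in 78 of 100 pairs of this kind the zero-point step is the lower where a hydrogen is among the atoms whose bonds form or break. Placing the ring opening among its own kind, the first reaction's zero-point step, -3.8 kcal/mol, lies between the first and the last tenth of the 206 reactions from one molecule with no hydrogen among the atoms whose bonds form or break, whose changing bonds close a ring of five: median -2.5, first and last tenth -4.4 and -0.4 kcal/mol. For the shift of H4 from C4 to O3, among the 345 reactions from one molecule, where a hydrogen goes from carbon to oxygen, the zero-point step has a median of -4.1 and its first and last tenth at -5.2 and -2.9 kcal/mol: the second reaction's, -4.0 kcal/mol, lies between these two tenths. Back to the two fragmentations side by side: the first reaction's barrier is the higher by 1.7 kcal/mol in electronic energy; in free energy (low modes after Grimme, 1 M) no more than 1.0 kcal/mol lies between the two.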